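The azide `C=CC[N:4]=[N+:5]=[N-:8]` and the alkyne `[CH:6]#[C:1]c1ccco1` can join in two orientations: what does each path look like at its transition state, and how do the two barriers compare?

The bonds change in a ring of five atoms: N4, N5 and N8 of the azide, and C1 and C6 of the alkyne. N4 carries the allyl group and N8 is the terminal nitrogen. C1 carries the furan ring and C6 carries the hydrogen. N5 stands between N4 and N8 and gains no new partner in either orientation. The fork lies in which carbon goes to which nitrogen end.

The substituted carbon at substituted nitrogen path is drawn as `C=CC[N:4]=[N+:5]=[N-:8].c1coc([C:1]#[CH:6])c1>>C=CC[n:4]1[n:5][n:8][cH:6][c:1]1-c1ccco1`. On this path, N4-C1 forms and N8-C6 forms. Its product is `C=CC[n:4]1[n:5][n:8][cH:6][c:1]1-c1ccco1`, with the furan ring on C1 and C1 bonded directly to N4.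

The substituted carbon at terminal nitrogen path is drawn as `C=CC[N:4]=[N+:5]=[N-:8].c1coc([C:1]#[CH:6])c1>>C=CC[n:4]1[n:5][n:8][c:1](-c2ccco2)[cH:6]1`. On this path, N4-C6 forms and N8-C1 forms. Its product is `C=CC[n:4]1[cH:6][c:1](-c2ccco2)[n:8][n:5]1`, where C6 stands between N4 and C1, and C1 is bonded to N8. Both products have a five-membered ring with three nitrogens in a row and two carbons, and both keep the allyl group on N4. The two differ in the place of the furan ring.

Throughout, bond orders are Wiberg bond orders in the IAO basis and charges are IAO charges, at B3LYP-D3(BJ)/def2-SVP. Three questions are open. How far have the new bonds come at each transition state? How high is each barrier? Can the two paths be told apart by their barriers?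

In the optimised saddle-point structure of the path drawn at the start, N4-C1 stands at 21% of its change in bond order at the transition state of the substituted carbon at substituted nitrogen path, and N8-C6 stands at 23% of its change in bond order. For the rival orientation, N4-C6 stands at 23% of its change in bond order at the transition state of the substituted carbon at terminal nitrogen path, and N8-C1 stands at 20% of its change in bond order.

Next comes the height of each barrier. For the energies, the level is ωB97M-V/def2-TZVP//B3LYP-D3(BJ)/def2-SVP in the gas phase, the energies are given in electronic energy and a barrier is counted from the separated molecules, unless something else is named. The calculation finds that the barrier in electronic energy above the separated molecules at ωB97M-V/def2-TZVP//B3LYP-D3(BJ)/def2-SVP in the gas phase on the substituted carbon at substituted nitrogen path, 18.9 kcal/mol, and that on the substituted carbon at terminal nitrogen path, 17.9 kcal/mol, are about the same. As a single gap, the barrier in electronic energy above the separated molecules at ωB97M-V/def2-TZVP//B3LYP-D3(BJ)/def2-SVP in the gas phase of the substituted carbon at terminal nitrogen path and that of the substituted carbon at substituted nitrogen path lie 1.0 kcal/mol apart, which counts as about the same. On a verdict between the two, the substituted carbon at terminal nitrogen path and the substituted carbon at substituted nitrogen path lie too close to name a winner.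

Where do the two transition states stand on their paths? Here the transition state is early in both paths. Within each one, which of the two new bonds has come further? In the computed structures, at the transition state of the substituted carbon at substituted nitrogen path, N8-C6 and N4-C1 are about equally far along. Likewise, at the transition state of the substituted carbon at terminal nitrogen path, N4-C6 and N8-C1 are about equally far along.

And the charges on the two nitrogen ends? Here the two paths are about the same in the charge on N4 and the charge on N8, all at the transition state. The alkyne carbons come next, and the calculation has a charge of -0.03 e on C1 at the transition state of the substituted carbon at substituted nitrogen path beside a charge of -0.20 e on C6. The rival orientation has a charge of -0.07 e on C1 at the transition state of the substituted carbon at terminal nitrogen path beside a charge of -0.18 e on C6.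

What of the two products, each measured against the starting pair? The computed result is that the reaction energy in electronic energy between the separate, relaxed molecules of the two sides at ωB97M-V/def2-TZVP//B3LYP-D3(BJ)/def2-SVP in the gas phase on the substituted carbon at terminal nitrogen path, -77.0 kcal/mol, is lower than that on the substituted carbon at substituted nitrogen path, -75.6 kcal/mol.

Finally, the barrier in electronic energy above the separated molecules at B3LYP-D3(BJ)/def2-SVP in the gas phase on the substituted carbon at substituted nitrogen path, 13.5 kcal/mol, is higher than that on the substituted carbon at terminal nitrogen path, 12.1 kcal/mol.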